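`Fc1ccc([C:8]#[N+:2][CH2-:3])cc1.c1ccc([C:7]#[CH:9])nc1>>Fc1ccc([C:8]2=[N:2][CH2:3][C:7](c3ccccn3)=[CH:9]2)cc1`

`Fc1ccc([C:8]#[N+:2][CH2-:3])cc1.Fc1ccc([C:7]#[CH:9])cc1>>Fc1ccc([C:8]2=[N:2][CH2:3][C:7](c3ccc(F)cc3)=[CH:9]2)cc1`

Each of the two reactions drawn here, read from left to right, is a 1,3-dipolar cycloaddition of a nitrile ylide to an alkyne.

One group is swapped between these two drawings, and it is the ring on C7 of the alkyne. In the 2-pyridyl member, C7 carries a 2-pyridyl ring, joined through the ring carbon next to the ring nitrogen. In the 4-fluorophenyl member, C7 carries a 4-fluorophenyl ring, with the fluorine opposite the ring carbon joined to C7. The rest of the drawing is the same in both.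

The ylide is one and the same molecule in the two reactions. Its 4-fluorophenyl ring is bonded to C8, C8 is triple-bonded to N2, and N2 is bonded to the methylene carbon C3. As drawn, N2 has a formal positive charge and C3 a formal negative charge. In the alkyne, C7 is triple-bonded to C9, and C9 carries one hydrogen.

In both reactions, two bonds form: C8-C9 and C3-C7. No bond breaks. The swapped group sits directly on C7, a reacting atom. C7 is one end of the new C3-C7 bond. The C9-C7 triple bond of the alkyne is drawn as a double bond in the product, and the carbon-nitrogen triple bond of the ylide is also drawn as a double bond.

Each product has a five-membered ring of four carbons and one nitrogen. Its ring atoms run C8, N2, C3, C7, C9, with the ylide's 4-fluorophenyl ring on C8 and the swapped ring on C7.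

At 1.0 kcal/mol or less a gap counts as too close to call; both members' barriers are counted from the separated molecules; both levels are asked on one set of geometries, optimised at B3LYP-D3(BJ)/def2-SVP; all barriers here are electronic energies in the gas phase.

The barriers at M06-2X/def2-TZVP are 6.2 kcal/mol for the 2-pyridyl member and 9.0 kcal/mol for the 4-fluorophenyl member, a gap of 2.8 kcal/mol with the 2-pyridyl member as the lower.

The 2-pyridyl member's barrier stands at 5.9 kcal/mol and the 4-fluorophenyl member's at 8.7 kcal/mol at ωB97M-V/def2-TZVP: the two lie 2.8 kcal/mol apart, and the 2-pyridyl member has the lower barrier.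

The 2-pyridyl member's barrier moves by -0.3 kcal/mol from M06-2X/def2-TZVP to ωB97M-V/def2-TZVP, the 4-fluorophenyl member's by -0.3 kcal/mol: taken as the 4-fluorophenyl member's barrier less the 2-pyridyl member's, the gap is +2.8 kcal/mol before the change and after, no move to the tenth.

For the 173 pairs counted in this class, which 185 reactions make up, the same change of level moves a barrier by 0.4 kcal/mol in the median and a pair's gap by 0.2 kcal/mol, sizes without sign; eight of ten gaps move by 0.3 kcal/mol or less; where the gap is called at M06-2X/def2-TZVP, in 101 pairs, the order holds at ωB97M-V/def2-TZVP in 97, turns in none and is too close to call in 4; the count holds this pair too.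

For a further pair of this class, the gap at ωB97M-V/def2-TZVP is usually found within 0.3 kcal/mol of the gap at M06-2X/def2-TZVP; the barriers themselves move at least twice as far: 0.4 kcal/mol in the median against 0.2 kcal/mol; the 0.3 kcal/mol comes from the spread of the gaps' moves and holds nothing of the error of either level.

This pair's gap moves by 0.0 kcal/mol, within the 0.3 kcal/mol that eight of ten keep; the pair's order holds: the 2-pyridyl member has the lower barrier at M06-2X/def2-TZVP and at ωB97M-V/def2-TZVP.

How often such an estimate holds was counted on some computed cases of the class; for further cases it may hold less often.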